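Both members share one chain, drawn for the hydroxy member as `N/[C:9](O)=[CH:1]/[CH:5]=[O:8]` and for the hydrogen member as `N/[CH:9]=[CH:1]/[CH:5]=[O:8]`. An amino group sits on C9, C9 is double-bonded to C1, C1 is joined to C5, and C5 carries the carbonyl oxygen O8. The one group that varies also sits on C9: a hydroxy group in one member, a hydrogen atom in the other.

What has to happen? The C9-O8 bond forms, and the product `N[C@:9]1(O)[CH:1]=[CH:5][O:8]1` holds a ring of four atoms. C9-C1 drops to a single bond, C5-C1 rises to a double bond, and C5-O8 drops to a single bond. The varied group therefore stands directly on an atom that takes up a new bond.

What would one expect from the structures alone? The forecaster reasoned that the chain carries positive charge at the amino end and negative charge at the oxygen end. It reasoned that a second lone-pair group on that carbon would steady the open chain somewhat, but that it would also sharpen the charge separation. The forecaster argued that three heteroatoms on one saturated carbon should steady the closed product strongly. The forecaster thought that a difficult closure would pass a good part of that gain on to the saddle point. On balance it expected the hydroxy member to have the lower barrier.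

For the energies, what follows is electronic energy at ωB97M-V/def2-TZVP on geometries from B3LYP-D3(BJ)/def2-SVP in the gas phase wherever nothing else is named, with each barrier counted from the minimum at the reactant end of the path. As to which member has which barrier, the blind forecast that the hydroxy member would have the lower barrier does not hold: the barrier in electronic energy above the minimum at the reactant end of the path at ωB97M-V/def2-TZVP//B3LYP-D3(BJ)/def2-SVP in the gas phase for the hydroxy member, 43.6 kcal/mol, is higher than that for the hydrogen member, 35.7 kcal/mol. In the calculation, the barrier in electronic energy above the minimum at the reactant end of the path at ωB97M-V/def2-TZVP//B3LYP-D3(BJ)/def2-SVP in the gas phase of the hydroxy member lies 7.9 kcal/mol above that of the hydrogen member. The blind forecast of 3.0 kcal/mol for the gap by which the hydroxy member would lie below the other, both barriers taken in electronic energy above the minimum at the reactant end of the path at ωB97M-V/def2-TZVP//B3LYP-D3(BJ)/def2-SVP in the gas phase, came out 10.9 kcal/mol too large.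

Where does each step end? At the product side, the reaction energy in electronic energy between the minima at the two ends of the path at ωB97M-V/def2-TZVP//B3LYP-D3(BJ)/def2-SVP in the gas phase for the hydroxy member, 41.7 kcal/mol, is higher than that for the hydrogen member, 28.1 kcal/mol. At this level, the forecaster's guess that the hydroxy group would steady the closed product more than the open chain does not hold.

How far has the new bond come at each saddle point? Here bond orders are Wiberg bond orders in the IAO basis, at B3LYP-D3(BJ)/def2-SVP. For the bond that closes the ring, the share of its change in bond order that C9-O8 has made at the transition state of the hydroxy member, 73%, is larger than that at the transition state of the hydrogen member, 52%. On the position along the path, the transition state of the hydroxy member is late, and the transition state of the hydrogen member is central.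

The optimised saddle points also give the length of that contact: C9-O8 at the transition state of the hydroxy member, 1.80 Å, is shorter than that bond at the transition state of the hydrogen member, 1.94 Å.

And the C9-O8 distance at the transition state beside the barrier?

In this pair the lower barrier in electronic energy above the minimum at the reactant end of the path at ωB97M-V/def2-TZVP//B3LYP-D3(BJ)/def2-SVP in the gas phase goes with the longer C9-O8 distance at the transition state.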